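`OC[C:3](/[CH:2]=[CH:7]\[CH:5]=[CH2:8])=[CH2:6]>>OC[C:3]1=[CH:2][CH:7]=[CH:5][CH2:8][CH2:6]1`

`N#Cc1ccc([C:3](/[CH:2]=[CH:7]\[CH:5]=[CH2:8])=[CH2:6])cc1>>N#Cc1ccc([C:3]2=[CH:2][CH:7]=[CH:5][CH2:8][CH2:6]2)cc1`

Taken from left to right as drawn, the one reaction is a 6 pi electrocyclic ring closure and so is the other.

The hydroxymethyl member and the 4-cyanophenyl member share one labelled chain of six carbon atoms, running C6, C3, C2, C7, C5, C8. On the left-hand side of each reaction stands an open chain with three carbon-carbon double bonds, C3-C6, C2-C7 and C5-C8, and its terminal methylene carbons C6 and C8 are unbonded to each other. On the right-hand side stands a six-membered carbon ring with two double bonds in it. The right-hand side has one bond that the left-hand side lacks: C8-C6 forms and closes the ring. No bond is lost outright. C3-C6 drops to a single bond. C7-C2 drops to a single bond. C8-C5 drops to a single bond. C2-C3 rises to a double bond. C5-C7 rises to a double bond. The one group changed is the substituent on C3: hydroxymethyl in the hydroxymethyl member, 4-cyanophenyl in the 4-cyanophenyl member. On both sides this group sits directly on C3, an atom whose bonds change, and next to C6 and C2. In the 4-cyanophenyl member a benzene ring carbon is attached to C3, and the cyano group stands opposite that carbon on the benzene ring.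

Reactants and products keep their gas-phase structures, and the solvent model is applied to these in a single-point calculation; the level B3LYP-D3(BJ)/def2-SVP and electronic energy are common to the four reaction energies; lower means more negative or less positive, and a lower member is named only where the two differ by more than 1.0 kcal/mol; one definition serves both members: right-hand side less left-hand side, taken between the reactant and the product, each at its lowest located minimum. The reaction energies in the gas phase are -20.1 kcal/mol (the hydroxymethyl member) and -22.0 kcal/mol (the 4-cyanophenyl member); the two differ by 1.9 kcal/mol, with the 4-cyanophenyl member the lower. For the reaction energy in a conductor-like polarizable continuum model of acetonitrile the calculation returns -19.8 kcal/mol for the hydroxymethyl member and -22.1 kcal/mol for the 4-cyanophenyl member; the two differ by 2.3 kcal/mol, with the 4-cyanophenyl member the lower. Subtracting the hydroxymethyl member's reaction energy from the 4-cyanophenyl member's gives the energy of a formal exchange: the 4-cyanophenyl member's reaction forwards, the hydroxymethyl member's backwards. Putting the conductor-like model of acetonitrile in place of the gas phase shifts the hydroxymethyl member's reaction energy by +0.3 kcal/mol and the 4-cyanophenyl member's by -0.1 kcal/mol: the difference goes from -1.9 kcal/mol to -2.3 kcal/mol, a change of 0.4 kcal/mol. For 108 pairs from 88 reactions of the class, by size, reaction energies shift by 0.4 kcal/mol in the median and differences change by 0.2 kcal/mol; eight in ten differences change by no more than 0.6 kcal/mol; of 81 pairs with a lower member in the gas phase, that member is still the lower in the conductor-like model of acetonitrile in 73, the other one in none, and the call is too close in 8; this pair is part of that count. If the pair is a new one of this class, carry the difference in the gas phase over unchanged; eight times out of ten the difference in the conductor-like model of acetonitrile lies within 0.6 kcal/mol of that; the lower member stays the lower in 73 of 81 pairs that can be ranked; for a single reaction energy the median shift is 0.4 kcal/mol, two times the difference's 0.2 kcal/mol or more; whether the continuum model is right in itself, these counts do not say. In this pair the difference changes by 0.4 kcal/mol, within the rule's 0.6 kcal/mol; and the 4-cyanophenyl member keeps the lower reaction energy from the gas phase to the conductor-like model of acetonitrile.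

How often such an estimate holds was counted on some computed cases of the class; for further cases it may hold less often.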